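Let us begin with what the forecaster could see, and what it could not. It had the structures, the bonds that change, the level and the medium; it had no number from the calculation. We put the same drawing on the board: `CC(=O)c1ccc([C:5](/[CH:8]=[CH:9]\[CH:4]=[CH2:6])=[CH2:1])cc1>>CC(=O)c1ccc([C:5]2=[CH:8][CH:9]=[CH:4][CH2:6][CH2:1]2)cc1`.

Reading the labels, the open chain runs C1, C5, C8, C9, C4, C6, with a methylene end at C1 and another at C6. C5 also carries the benzene ring, and the acetyl group stands para to C5 on that ring. C6-C1 forms. The product carries a six-membered ring. In the drawing, C5-C1, C9-C8 and C6-C4 drop to single bonds, while C4-C9 and C8-C5 rise to double bonds. The step drawn here, read from left to right, is a 6 pi electrocyclic ring closure.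

Before any number, we follow the forecaster's reasoning. The forecaster reasoned that no isomerization would be needed, since C8-C9 already had the cis geometry. The forecaster argued that the unsubstituted methylene ends would keep the closure easy. The forecaster expected the aryl ketone on C5 to stabilize the delocalized transition state somewhat relative to the reactant. The barrier should then lie a little below that of a plain triene of this type. The forecaster reasoned that trading a pi bond for a sigma bond would release energy. The forecaster concluded that the transition state would be central. The forecaster expected C6-C1 at the transition state to be stretched well past a single bond yet to stay inside van der Waals contact.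

Now we turn to the calculation, and we fix one convention for the energies: the level is ωB97M-V/def2-TZVP//B3LYP-D3(BJ)/def2-SVP in the gas phase, the energies are given in enthalpy and a barrier is counted from the minimum at the reactant end of the path, unless something else is named. How high is the climb from the open chain? The calculation gives a barrier of 22.7 kcal/mol in enthalpy above the minimum at the reactant end of the path at ωB97M-V/def2-TZVP//B3LYP-D3(BJ)/def2-SVP in the gas phase. The blind forecast of 27.0 kcal/mol for the barrier in enthalpy above the minimum at the reactant end of the path at ωB97M-V/def2-TZVP//B3LYP-D3(BJ)/def2-SVP in the gas phase proved 4.3 kcal/mol too high. Over the whole step we get a -25.2 kcal/mol reaction energy in enthalpy between the minima at the two ends of the path at ωB97M-V/def2-TZVP//B3LYP-D3(BJ)/def2-SVP in the gas phase.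

Let us look at the saddle point itself. The optimised structure has a single imaginary frequency of 530i cm-1. Along the path the bonds change in one stage. What of the forming bond? We read C6-C1 at 2.27 Å at the transition state. The forecast of 2.20 Å for C6-C1 proved 0.07 Å too short, which counts as a hit. The closed ring has C6-C1 at 1.53 Å at the product end of the path.

We need one more convention for the electrons: the bond orders are of Wiberg's kind, in the IAO basis and the charges are IAO charges, at B3LYP-D3(BJ)/def2-SVP. For the methylene end C6 the calculation assigns a charge of -0.27 e on C6 at the reactant end of the path and a charge of -0.27 e on C6 at the transition state. The other end has a charge of -0.28 e on C1 at the reactant end of the path and a charge of -0.27 e on C1 at the transition state.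

How far has each bond travelled at the saddle point? The new bond shows a bond order of 0.42 for C6-C1, and C6-C1 has made 41% of its change in bond order. Among the bonds drawn double in the reactant we find a bond order of 1.43 for C5-C1, a bond order of 1.47 for C9-C8 and a bond order of 1.50 for C6-C4. Then come a bond order of 1.40 for C4-C9 and a bond order of 1.34 for C8-C5. The blind forecast that the transition state would be central holds: this is a central transition state.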